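What can be read off the drawing before any energy is asked for? In `C/[N:5]=[C:3](\O)[C:7](O)=[CH2:6]` the nitrogen N5 carries a methyl group and is drawn with a double bond to C3. C3 bears a hydroxyl group and is joined by a single bond to C7. C7 bears a hydroxyl group of its own and is drawn with a double bond to the methylene end C6. The four reacting atoms make a chain, N5, C3, C7, C6, with its two ends unbonded.

The product `C[N:5]1[CH2:6][C:7](O)=[C:3]1O` is a ring. C6-N5 forms. C7-C6 drops to a single bond. C3-C7 rises to a double bond. C3-N5 drops to a single bond. Both hydroxyl groups and the methyl group stay on the atoms that held them. At the saddle point the reacting atoms form a ring of four atoms.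

How high is the climb to that saddle point, and how does the ring compare in energy with the open chain? Before a number means anything, its terms have to be fixed: unless something else is named, an energy here is an electronic energy at B3LYP-D3(BJ)/def2-SVP in the gas phase, and a barrier is counted from the minimum at the reactant end of the path. The geometries of the saddle point and of the minima on both sides come from B3LYP-D3(BJ)/def2-SVP. For the climb the calculation gives a barrier of 59.4 kcal/mol in electronic energy above the minimum at the reactant end of the path at B3LYP-D3(BJ)/def2-SVP in the gas phase. For the change from chain to ring it gives a reaction energy in electronic energy between the minima at the two ends of the path at B3LYP-D3(BJ)/def2-SVP in the gas phase that comes to 32.1 kcal/mol.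

How much of this is tied to the level that found the geometries? What does another level say as a single point on them? Take the other two levels in turn. For the climb the calculation gives a barrier of 60.8 kcal/mol in electronic energy above the minimum at the reactant end of the path at M06-2X/def2-TZVP//B3LYP-D3(BJ)/def2-SVP in the gas phase. As for the shift, in electronic energy in the gas phase, the change from B3LYP-D3(BJ)/def2-SVP to M06-2X/def2-TZVP//B3LYP-D3(BJ)/def2-SVP raises the barrier, counted from the minimum at the reactant end of the path, by 1.4 kcal/mol. For the change from chain to ring the calculation gives a reaction energy in electronic energy between the minima at the two ends of the path at M06-2X/def2-TZVP//B3LYP-D3(BJ)/def2-SVP in the gas phase that comes to 29.7 kcal/mol.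

And the remaining level? Here the calculation gives a barrier of 59.3 kcal/mol in electronic energy above the minimum at the reactant end of the path at ωB97M-V/def2-TZVP//B3LYP-D3(BJ)/def2-SVP in the gas phase. For chain to ring it gives a reaction energy in electronic energy between the minima at the two ends of the path at ωB97M-V/def2-TZVP//B3LYP-D3(BJ)/def2-SVP in the gas phase that comes to 29.6 kcal/mol. As for the shift in the climb, in electronic energy in the gas phase, the change from B3LYP-D3(BJ)/def2-SVP to ωB97M-V/def2-TZVP//B3LYP-D3(BJ)/def2-SVP moves the barrier, counted from the minimum at the reactant end of the path, by 0.1 kcal/mol, which counts as about the same.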